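The question asks which bond forms when the two partners drawn below react, where the transition state lies on the path, how high the barrier is, and how the two ends of the path compare in energy.

The anion `CO[C:2](=O)[CH-:8]S(C)(=O)=O` carries its negative charge on C8. C8 bears a hydrogen and a methylsulfonyl group, and it is bonded to C2, the carbonyl carbon of a methyl ester. The partner `N#C/[CH:7]=[CH:1]\C#N` has a carbon-carbon double bond between C7 and C1, and each of these two atoms bears one cyano group and one hydrogen. The reaction as drawn is `CO[C:2](=O)[CH-:8]S(C)(=O)=O.N#C/[CH:7]=[CH:1]\C#N>>CO[C:2](=O)[C@H:8](S(C)(=O)=O)[C@H:7](C#N)[CH:1]=C=[N-]`. As drawn, from left to right, this step is a conjugate addition to an unsaturated nitrile.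

One bond forms, C8-C7, and it joins the charged carbon of the anion to one end of the double bond. C7-C1 drops to a single bond. C1 is the atom next to the reacting C7, and it holds the second cyano group. In `CO[C:2](=O)[C@H:8](S(C)(=O)=O)[C@H:7](C#N)[CH:1]=C=[N-]` C8 and C7 are stereocentres, C7 keeps its cyano group, and the group on C1 is drawn with its carbon doubly bonded both to C1 and to a nitrogen. That nitrogen now holds the negative charge. The methyl ester and the methylsulfonyl group stay on C8 from left to right, and the drawn structures show no atom lost from either partner. The charge of the two partners together is minus one on each side of the arrow.

Here the level is B3LYP-D3(BJ)/ma-def2-SVP (with p functions on hydrogen) in a conductor-like polarizable continuum model of dimethyl sulfoxide, energies are told in electronic energy and a barrier is measured from the complex of the two partners, save where something else is named; the geometries were optimised in that medium too. Bond orders are Wiberg bond orders in the IAO basis. Along the path the bonds change in one stage.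

The path is told from the reactant end toward the product end. The atoms to look at along it are C8 and C7. 24% of the way along the stretch of the path in which the bonds change, the electronic energy at B3LYP-D3(BJ)/ma-def2-SVP (with p functions on hydrogen) in a conductor-like polarizable continuum model of dimethyl sulfoxide lies 3.3 kcal/mol above the complex of the two partners; C8-C7 measures 2.54 Å (bond order 0.13).

Where does the transition state lie? 65% of the stretch of the path in which the bonds change lies before the transition state.

How high is the barrier? The calculation finds a barrier that comes to 6.8 kcal/mol above the complex of the two partners, in electronic energy at B3LYP-D3(BJ)/ma-def2-SVP (with p functions on hydrogen) in a conductor-like polarizable continuum model of dimethyl sulfoxide. Beside it stands a barrier that comes to 9.6 kcal/mol above the complex of the two partners, in electronic energy at ωB97M-V/def2-TZVP//B3LYP-D3(BJ)/ma-def2-SVP (with p functions on hydrogen) in a conductor-like polarizable continuum model of dimethyl sulfoxide.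

C8-C7 is again the bond to look at. 65% of the way along the stretch of the path in which the bonds change, the electronic energy at B3LYP-D3(BJ)/ma-def2-SVP (with p functions on hydrogen) in a conductor-like polarizable continuum model of dimethyl sulfoxide lies 6.8 kcal/mol above the complex of the two partners; C8-C7 measures 2.03 Å (bond order 0.50). From the point at 65% of that stretch the energy has 8.3 kcal/mol yet to fall to the minimum at the product end of the path. The calculation gives a -1.5 kcal/mol reaction energy between the minima at the two ends of the path, in electronic energy at B3LYP-D3(BJ)/ma-def2-SVP (with p functions on hydrogen) in a conductor-like polarizable continuum model of dimethyl sulfoxide.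

How far has C8-C7 come at the transition state? At the transition state the forming bond stands at 53% of its change in bond order; under 40% counts as early and over 60% as late, so it is central; the per cent of the stretch measures something else, the place on the way.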